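The question: how high is the barrier of the step `FC(F)(F)[C@@H:7]([CH2:1][CH:3]=[CH2:2])[C:4](F)=[CH2:5]>>FC(F)(F)/[CH:7]=[C:4](\F)[CH2:5][CH2:2][CH:3]=[CH2:1]`, how long are the two changing bonds at the transition state, and where on the path does that state sit?

The forecaster could see the structures of both ends, the bonds that change, the level, the medium and what was asked; the calculation's numbers stayed hidden from it. In the reactant, C7 carries the trifluoromethyl group, a hydrogen, C1 and C4. C1 is a methylene linked to C3, and C3 is joined by a double bond to the terminal carbon C2. C4 bears a fluorine and a double bond to the methylene end C5. Six carbons thus lie in a chain: C2, C3, C1, C7, C4, C5. The central bond C1-C7 breaks, and a new bond C2-C5 forms between the two ends of the chain. C3-C1 and C7-C4 each rise to a double bond, while C2-C3 and C4-C5 each drop to a single bond. In the product, C7 keeps the trifluoromethyl group and C4 keeps the fluorine.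

The step drawn here, read from left to right, is a Cope rearrangement.

From these structures the forecaster reasoned that the fluorine on C4 would stabilise the partly delocalised ring of the transition state. It reasoned that the trifluoromethyl group on C7 would offer that state little help, but that it should make the product more attractive. The barrier was expected to fall below that of the unsubstituted parent rearrangement. The breaking bond C1-C7 should be stretched, and the forming bond C2-C5 should stay somewhat longer than it. The forecaster argued that the fluorine on C4 would favour a compact ring, and that the trifluoromethyl end would resist a very tight one. The forecaster concluded that the transition state should be central, near the middle of the path.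

Now the energies. What follows is electronic energy at ωB97M-V/def2-TZVP on geometries from B3LYP-D3(BJ)/def2-SVP in the gas phase, with each barrier counted from the reactant at its lowest located minimum, wherever nothing else is named. For the step as a whole, the calculation places a reaction energy of 1.8 kcal/mol at ωB97M-V/def2-TZVP//B3LYP-D3(BJ)/def2-SVP in the gas phase, in electronic energy, between the reactant and the product, each at its lowest located minimum. The climb to the saddle point comes out as a barrier of 39.5 kcal/mol at ωB97M-V/def2-TZVP//B3LYP-D3(BJ)/def2-SVP in the gas phase, in electronic energy, above the reactant at its lowest located minimum. The blind forecast of 30.0 kcal/mol for the barrier in electronic energy above the reactant at its lowest located minimum at ωB97M-V/def2-TZVP//B3LYP-D3(BJ)/def2-SVP in the gas phase came out 9.5 kcal/mol too low.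

Next the geometry. The reactant structure has C1-C7 at 1.55 Å at the reactant end of the path, and the optimised saddle point has C1-C7 at 2.09 Å at the transition state. The forecast of 1.95 Å for C1-C7 came out 0.14 Å too short, which counts as a hit. At the two ends of the chain, the saddle point has C2-C5 at 2.10 Å. The forecast of 2.15 Å for C2-C5 came out 0.05 Å too long, which counts as a hit. The product structure then carries C2-C5 at 1.54 Å at the product end of the path. Side by side, C2-C5 at the transition state, 2.10 Å, and C1-C7, 2.09 Å, are about the same.

The bond orders come next, and charges are IAO charges and bond orders are Wiberg bond orders in the IAO basis, at B3LYP-D3(BJ)/def2-SVP. The saddle point has C2-C5 with a bond order of 0.46 at the transition state and C1-C7 with a bond order of 0.46. Along the chain stand C3-C1 with a bond order of 1.43 and C7-C4 with a bond order of 1.35, beside C2-C3 with a bond order of 1.45 and C4-C5 with a bond order of 1.42. C2-C5 has made 46% of its change in bond order, and C1-C7 has made 52% of its change in bond order. The two forming and breaking bonds have made 49% of their change in bond order on average, with a synchronicity of 0.94 at the transition state. The path runs in one stage. As for the place of the saddle point on that path, the blind forecast that the transition state would be central holds: the transition state is central.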